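Take the reaction as drawn, `COC(=O)[N-:9]/[N+:2](C)=[N:5]/C.C[CH:6]=[CH2:7]>>COC(=O)[N:9]1[N:2](C)[N:5](C)[C@H:6](C)[CH2:7]1`, and ask yourself what sits on the reacting atoms. As drawn, from left to right, this step is a 1,3-dipolar cycloaddition of an azimine to an alkene. Start with the azimine, `C/[N:5]=[N+:2](\C)[N-:9]C(=O)OC`: what does its chain of three nitrogens carry? N9, which bears the formal negative charge, carries the methoxycarbonyl ester group. N2, the middle atom with the formal positive charge, carries a methyl group. N5, at the other end, carries a methyl group too and is drawn with a double bond to N2. And the alkene, `[CH2:7]=[CH:6]C`, is propene: C6 bears a methyl group and one hydrogen, and C7 is the methylene end. What stands on the other side? One molecule, `COC(=O)[N:9]1[CH2:7][C@@H:6](C)[N:5](C)[N:2]1C`, a saturated five-membered ring of three nitrogens and two carbons, with no formal charges left. Which bonds are new there? You can find two: N5-C6 forms, joining a methyl-bearing nitrogen to the methyl-bearing carbon, and N9-C7 forms, joining the nitrogen with the ester group to the methylene carbon. Which double bonds are gone? N5-N2 drops to a single bond, and so does C6-C7. C6 is now a stereocentre, drawn with one definite configuration. Each reaction energy is taken between the separate, relaxed molecules of the two sides; all energies are electronic energies in the gas phase; one set of geometries, optimised at B3LYP-D3(BJ)/def2-SVP, serves both levels. From B3LYP-D3(BJ)/def2-SVP to ωB97M-V/def2-TZVP this step's reaction energy goes from -47.3 kcal/mol to -49.1 kcal/mol: the reaction energy shifts by -1.8 kcal/mol. Among the 232 steps counted for this class, the median shift is -1.5 kcal/mol, with eight of ten between -2.9 kcal/mol and -0.2 kcal/mol; this step, one of those counted, lies inside that span. With a further step of this class in hand, its reaction energy at B3LYP-D3(BJ)/def2-SVP less 1.5 kcal/mol stands for the one at ωB97M-V/def2-TZVP, give or take 1.4 kcal/mol (how far the span above reaches from its median); such a margin covers the move from one level to the other and says nothing of the error left at the second. For this step the rule yields -47.3 kcal/mol less 1.5 kcal/mol, that is -48.8 kcal/mol; the calculation at ωB97M-V/def2-TZVP has -49.1 kcal/mol; the difference, 0.3 kcal/mol, is inside the margin.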